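`CN1[CH2:1][CH:5]=[C:6](Oc2ccccc2)[CH2:8]1`

For H1-H8, H1-C1 and C8-H8, the bonds to be made and broken, each hydrogen is named after the carbon it starts on, and the carbon labels stand in the reaction as drawn: `CN1[CH2:1][CH:5]=[C:6](Oc2ccccc2)[CH2:8]1>>Cn1[cH:1][cH:5][c:6](Oc2ccccc2)[cH:8]1.[H][H]`. As drawn, from left to right, this step is a loss of dihydrogen from a five-membered ring (a 1,4-elimination across the ring).

The starting molecule, `CN1[CH2:1][CH:5]=[C:6](Oc2ccccc2)[CH2:8]1`, is a five-membered ring of one nitrogen and four carbons. Counted round from the nitrogen, the carbons are C1, C5, C6 and C8, and C8 is bonded back to the nitrogen. The nitrogen carries a methyl group and has no hydrogen of its own. C1 and C8 are the two ring carbons bonded to nitrogen, and each is a methylene carbon with two hydrogens: H1 and one unnamed hydrogen on C1, H8 and one unnamed hydrogen on C8. Between these two carbons, on the other side of the ring, lies its one double bond, C5-C6. C5 bears a single hydrogen. C6 bears no hydrogen; its substituent is a phenoxy group, an oxygen joined to an unsubstituted phenyl ring. H1 and H8 therefore sit on different carbons, one on each neighbour of the nitrogen.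

Two bonds break, H1-C1 and C8-H8, and one forms, H1-H8, which gives dihydrogen, `[H][H]`. In the ring, C1-C5 rises to a double bond, C6-C8 rises to a double bond, and C5-C6 drops to a single bond. What is new in the product, `Cn1[cH:1][cH:5][c:6](Oc2ccccc2)[cH:8]1`, is a pyrrole ring with two double bonds, in which C1 and C8 each bear a single hydrogen. The methyl group on the nitrogen and the phenoxy group on C6 stand as drawn in the starting molecule.

Both barriers count from the reactant at its lowest located minimum, at B3LYP-D3(BJ)/def2-SVP in the gas phase, with geometries and harmonic frequencies of that level; in this class one molecule passes through the saddle point. The energy that vibrations keep at absolute zero, the zero-point energy, differs between starting point and saddle point: that difference is added. 47.0 kcal/mol in electronic energy, 42.4 kcal/mol with zero-point energy: a correction of -4.6 kcal/mol. Four in five of 159 counted reactions of the class show a correction from -5.1 kcal/mol to -4.5 kcal/mol, median -4.6 kcal/mol. Among these reactions a correction of -4.6 kcal/mol brought the electronic barrier to the one with zero-point energy, within a margin of 0.5 kcal/mol, in at least four cases in five. For this reaction the median correction gives 42.4 kcal/mol, the computed barrier 42.4 kcal/mol: a gap of 0.0 kcal/mol, inside the margin.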